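In `C[Se@:9](=[O:1])[C:5](C)(C)[CH2:6]CC1CC1` the selenium atom Se9 carries a methyl group, the doubly bonded oxygen O1 and the carbon C5. C5 bears two further methyl groups and no hydrogen. Its neighbour C6 bears H6, a second hydrogen and a methylene group, and that methylene group leads to a three-membered ring. C6 carries the hydrogen H6 that moves and C5 carries Se9, so the two reacting carbons are neighbours. The reaction as drawn is `C[Se@:9](=[O:1])[C:5](C)(C)[CH2:6]CC1CC1>>C[Se:9][OH:1].C[C:5](C)=[CH:6]CC1CC1`. The step drawn here, read from left to right, is a selenoxide syn elimination. On the right-hand side O1 holds the former H6, and Se9 keeps O1 and its methyl group as `C[Se:9][OH:1]`. The other fragment is the alkene `C[C:5](C)=[CH:6]CC1CC1`, in which C5 keeps its two methyl groups and C6 keeps the chain with the ring. H6-O1 forms, H6-C6 breaks and C5-Se9 breaks, and C6-C5 rises to a double bond. The selenium-oxygen bond, drawn double on the left, stands single on the right. The three-membered ring is drawn alike on both sides.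

In what comes next, bond orders are Wiberg bond orders in the IAO basis and charges are IAO charges. The setting, unless another is named: electronic energy, B3LYP-D3(BJ)/def2-SVP, the gas phase, with a barrier measured from the minimum at the reactant end of the path. The bonds to look at are H6-O1, H6-C6 and C5-Se9. At 3% of the stretch of the path in which the bonds change, the electronic energy at B3LYP-D3(BJ)/def2-SVP in the gas phase is 3.8 kcal/mol above the minimum at the reactant end of the path, with H6-O1 at 2.03 Å (bond order 0.05), H6-C6 at 1.11 Å (0.89), C5-Se9 at 2.20 Å (0.72).

Where does the transition state lie? The transition state lies at 59% of the stretch of the path in which the bonds change. How far have the bond changes come at that point? Judged by how far the bond changes have come at the transition state, 46% on average (under 40% early, over 60% late), the transition state is central; the per cent of the stretch says where it lies on the way, which is another measure. How high does it stand? The calculation gives a 15.5 kcal/mol barrier in electronic energy above the minimum at the reactant end of the path at B3LYP-D3(BJ)/def2-SVP in the gas phase, and beside it stands a 24.1 kcal/mol barrier in electronic energy above the minimum at the reactant end of the path at ωB97M-V/def2-TZVP//B3LYP-D3(BJ)/def2-SVP in the gas phase. At the transition state the atoms to look at are H6, O1 and C6, along with the bond C5-Se9. At 59% of the stretch of the path in which the bonds change, the electronic energy at B3LYP-D3(BJ)/def2-SVP in the gas phase is 15.5 kcal/mol above the minimum at the reactant end of the path, with H6-O1 at 1.35 Å (bond order 0.35), H6-C6 at 1.27 Å (0.54), C5-Se9 at 2.59 Å (0.38). The path goes on beyond the point at 59% of that stretch: the energy there is still 25.7 kcal/mol above the minimum at the product end of the path. The step as a whole has a reaction energy that comes to -10.2 kcal/mol in electronic energy between the minima at the two ends of the path at B3LYP-D3(BJ)/def2-SVP in the gas phase.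

Do H6-C6 and H6-O1 change one after the other, or in step? Along the path H6-C6 and H6-O1 change together. And how do they stand at the transition state? H6-C6 and H6-O1 are about equally far along at the transition state. At what point of the stretch are the two bonds to H6 midway through their change? H6-O1 reaches half of its change at 61% of the stretch of the path in which the bonds change, and H6-C6 reaches half of its change at 61% of that stretch. At what point is C5-Se9 midway through its change? C5-Se9 reaches half of its change at 59% of that stretch. The path has a single stage.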